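In `CO[c:4]1[cH:6][cH:2]o[cH:3]1.CN(C)C(=O)C[CH:9]=[O:5]>>CO[C:4]1=[CH:6][C@@H:2]2O[C@H:3]1[C@@H:9](CC(=O)N(C)C)[O:5]2`, the five-membered furan ring carries a methoxy group on C4. C3 is bonded to C4 and to the ring oxygen. C2 is bonded to that same ring oxygen and to C6, and C2 and C3 each bear one hydrogen. In the other molecule, C9 is an aldehyde carbon: it holds O5 by a double bond, one hydrogen, and a methylene group that leads on to the dimethylamide group.

Which bonds must change? The two sides of the drawing settle this. C3-C9 forms and C2-O5 forms, so both ring carbons beside the ring oxygen gain a new bond. C9-O5 drops to a single bond, C4-C6 rises to a double bond, and C3-C4 and C6-C2 each drop to a single bond. The methoxy group stays on C4.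

As drawn, from left to right, this step is a hetero-Diels-Alder reaction of a diene with a heterodienophile.

Where does the saddle point come from? It and the minima on both sides were optimised at B3LYP-D3(BJ)/def2-SVP, and every other level here is a single point on those structures. In the optimised saddle point, C3, C4, C6, C2, O5 and C9 form a ring of six atoms, and its shape is exo.

How high is the barrier, what does each other level give for this saddle point, and how far does each stand from the geometry's own level?

Energies are given in electronic energy at B3LYP-D3(BJ)/def2-SVP in the gas phase and a barrier is counted from the separated molecules, unless something else is named. The step faces a barrier that comes to 14.6 kcal/mol above the separated molecules, in electronic energy at B3LYP-D3(BJ)/def2-SVP in the gas phase. One single point yields a barrier that comes to 13.7 kcal/mol above the separated molecules, in electronic energy at PBE0-D3(BJ)/def2-TZVP//B3LYP-D3(BJ)/def2-SVP in the gas phase. The other single point yields a barrier that comes to 15.3 kcal/mol above the separated molecules, in electronic energy at ωB97X-D/def2-SVP//B3LYP-D3(BJ)/def2-SVP in the gas phase.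

What separates the two sides of the reaction? The calculation finds a reaction energy of -1.2 kcal/mol between the separate, relaxed molecules of the two sides, in electronic energy at B3LYP-D3(BJ)/def2-SVP in the gas phase. One single point puts the two sides at a reaction energy of -5.7 kcal/mol between the separate, relaxed molecules of the two sides, in electronic energy at PBE0-D3(BJ)/def2-TZVP//B3LYP-D3(BJ)/def2-SVP in the gas phase. The other puts them at a reaction energy of -5.7 kcal/mol between the separate, relaxed molecules of the two sides, in electronic energy at ωB97X-D/def2-SVP//B3LYP-D3(BJ)/def2-SVP in the gas phase.

What remains is the distance of each barrier from the one at the geometry's own level, taken in the same order. In electronic energy in the gas phase, the change from B3LYP-D3(BJ)/def2-SVP to PBE0-D3(BJ)/def2-TZVP//B3LYP-D3(BJ)/def2-SVP moves the barrier, counted from the separated molecules, by 0.9 kcal/mol: the two values count as about the same. For the remaining level, in electronic energy in the gas phase, the change from B3LYP-D3(BJ)/def2-SVP to ωB97X-D/def2-SVP//B3LYP-D3(BJ)/def2-SVP moves the barrier, counted from the separated molecules, by 0.7 kcal/mol: the two values count as about the same.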